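Notes on one step, for later: `Cn1c(n(-c2ccc(cc2)[C:6]#[CH:9])nc1C(=O)Nc1c(O)c(C(=O)N(C)C)ccc1)=O.c1cc(ccc1OC)[N:8]=[N+:4]=[N-:5]>>N(C)(C)C(c1cccc(NC(c2nn(-c3ccc(-[c:6]4[n:8]([n:4][n:5][cH:9]4)-c4ccc(cc4)OC)cc3)c(=O)n2C)=O)c1O)=O`.

Groups first. In the substrate the alkyne has two different carbons: C9 is the terminal one and carries hydrogen, while C6 carries a benzene ring. That ring bears, para to C6, a nitrogen of a ring with three nitrogens and a carbonyl group; the remaining amide, hydroxyl and dimethylamide groups are attached beyond that ring. In the anisyl azide, N8 is bonded to a benzene ring that has a methoxy group para to it. N4 is the central azide nitrogen, and N5 is the terminal one, bonded to N4 alone.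

The drawing shows a cycloaddition of an azide to a terminal alkyne that gives the 1,5-triazole.

The new bonds are C9-N5 and C6-N8. So the terminal alkyne carbon pairs with the terminal azide nitrogen, and the aryl-bearing carbon pairs with the aryl-bearing nitrogen. In the reactants C9-C6 is drawn as a triple bond, and N8-N4 and N4-N5 are drawn as double bonds.

Open questions for the saddle point: how long are the two new contacts, and which one is longer? What do the same bonds measure in the product? How large is the barrier, and where does the step finish in energy? The neural network potential OrbMol v2 produced energies and coordinates. The potential was built to copy ωB97M-V/def2-TZVPD. A small network taught on like steps at the potential's target DFT level corrected both geometries and energies.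

C6-N8 in the transition structure, 2.19 Å, is longer than C9-N5, 2.08 Å. The product side has C9-N5 at 1.36 Å at the product end and C6-N8 measuring 1.36 Å at the path's end.

Energies next. For the record, values are gas-phase electronic energy, measured from the complex of both partners. For the climb, the calculation gives a barrier of 26.3 kcal/mol. Overall the step has a -61.9 kcal/mol reaction energy between the two end minima. Only one starting arrangement and conformer of the partners was followed.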